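`CN1[CH2:9][C:5](F)=[C:2](C)[CH2:3]1`

The ring as drawn has five atoms: the nitrogen, which carries a methyl group, and then C9, C5, C2 and C3. C9 and C3 both sit directly on that nitrogen; C9 carries H9 and C3 carries H3. Next door, C5 bears a fluorine and C2 bears a methyl group, and these two carbons share the ring double bond. The step as drawn is `CN1[CH2:9][C:5](F)=[C:2](C)[CH2:3]1>>Cn1[cH:9][c:5](F)[c:2](C)[cH:3]1.[H][H]`. The step drawn here, read from left to right, is a loss of dihydrogen from a five-membered ring (a 1,4-elimination across the ring). The bonds H9-C9 and C3-H3 break and H9-H3 forms. In the ring, C5-C2 drops to a single bond, and C9-C5 and C2-C3 each rise to a double bond. The product ring is drawn aromatic.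

From these structures the forecaster pictured a tight transition state. It expected H9-C9 and C3-H3 to be stretched a long way before H9-H3 had gained much strength, and that should make the climb a hard one. The forecaster judged that the methyl group and the fluorine would do little to the barrier. It thought the nitrogen lone pair would take a little off the climb. For the energy of the step, the forecaster reasoned that the two bonds to carbon would be traded for H9-H3, an aromatic ring and one new pi bond. It expected those gains to fall short of the lost bonds in electronic energy, and it guessed that the step would end uphill.

For the height of that climb, what follows is electronic energy at ωB97M-V/def2-TZVP on geometries from B3LYP-D3(BJ)/def2-SVP in the gas phase wherever nothing else is named, with each barrier counted from the reactant at its lowest located minimum. The step carries a barrier in electronic energy above the reactant at its lowest located minimum at ωB97M-V/def2-TZVP//B3LYP-D3(BJ)/def2-SVP in the gas phase that comes to 51.1 kcal/mol. On the height alone, the blind forecast of 50.0 kcal/mol for the barrier in electronic energy above the reactant at its lowest located minimum at ωB97M-V/def2-TZVP//B3LYP-D3(BJ)/def2-SVP in the gas phase lies 1.1 kcal/mol under the calculated value and counts as a hit. The count has a second starting point, which gives a barrier in electronic energy above the minimum at the reactant end of the path at ωB97M-V/def2-TZVP//B3LYP-D3(BJ)/def2-SVP in the gas phase that comes to 51.1 kcal/mol.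

Now the level of theory. With the saddle point and the minima on both sides kept as optimised at B3LYP-D3(BJ)/def2-SVP, the barrier in electronic energy above the reactant at its lowest located minimum in the gas phase comes to 48.4 kcal/mol at B3LYP-D3(BJ)/def2-SVP, 49.5 kcal/mol at B3LYP-D3(BJ)/def2-TZVP, 52.3 kcal/mol at M06-2X/6-311+G(d,p), 47.7 kcal/mol at PBE0-D3(BJ)/def2-SVP and 51.1 kcal/mol at ωB97M-V/def2-TZVP. Taking the levels in turn, in electronic energy in the gas phase, the change from B3LYP-D3(BJ)/def2-SVP to B3LYP-D3(BJ)/def2-TZVP//B3LYP-D3(BJ)/def2-SVP raises the barrier, counted from the reactant at its lowest located minimum, by 1.1 kcal/mol. Next, in electronic energy in the gas phase, the change from B3LYP-D3(BJ)/def2-SVP to M06-2X/6-311+G(d,p)//B3LYP-D3(BJ)/def2-SVP raises the barrier, counted from the reactant at its lowest located minimum, by 3.9 kcal/mol. Then in electronic energy in the gas phase, the change from B3LYP-D3(BJ)/def2-SVP to PBE0-D3(BJ)/def2-SVP//B3LYP-D3(BJ)/def2-SVP moves the barrier, counted from the reactant at its lowest located minimum, by 0.7 kcal/mol, which counts as about the same.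

Solvent comes last among the settings. Going from the gas phase to a conductor-like polarizable continuum model of acetonitrile at B3LYP-D3(BJ)/def2-SVP, in electronic energy, lowers the barrier, counted from the reactant at its lowest located minimum, by 1.2 kcal/mol, and going from the gas phase to the SMD (solvation model based on density) continuum model of acetonitrile at B3LYP-D3(BJ)/def2-SVP, in electronic energy, moves the barrier, counted from the reactant at its lowest located minimum, by 0.9 kcal/mol, which counts as about the same. Next, going from the gas phase to a conductor-like polarizable continuum model of toluene at B3LYP-D3(BJ)/def2-SVP, in electronic energy, moves the barrier, counted from the reactant at its lowest located minimum, by 0.6 kcal/mol, which counts as about the same, and going from the gas phase to the SMD (solvation model based on density) continuum model of toluene at B3LYP-D3(BJ)/def2-SVP, in electronic energy, moves the barrier, counted from the reactant at its lowest located minimum, by 0.2 kcal/mol, which counts as about the same.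

That leaves the question of where the step leads. The path ends with a reaction energy of 9.9 kcal/mol in electronic energy between the minima at the two ends of the path at ωB97M-V/def2-TZVP//B3LYP-D3(BJ)/def2-SVP in the gas phase. The geometry's level shows a reaction energy of 7.7 kcal/mol in electronic energy between the minima at the two ends of the path at B3LYP-D3(BJ)/def2-SVP in the gas phase. The step also has a reaction energy of 11.3 kcal/mol in electronic energy between the separate, relaxed molecules of the two sides at ωB97M-V/def2-TZVP//B3LYP-D3(BJ)/def2-SVP in the gas phase. The blind forecast of 6.0 kcal/mol for the reaction energy in electronic energy between the separate, relaxed molecules of the two sides at ωB97M-V/def2-TZVP//B3LYP-D3(BJ)/def2-SVP in the gas phase lies 5.3 kcal/mol under the calculated value.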